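Question: which bonds change in the reaction `Clc1ccc([C:4]#[N+:9][S-:7])cc1.[CH:8]#[CH:2]>>Clc1ccc(-[c:4]2[n:9][s:7][cH:2][cH:8]2)cc1`, and how high is the barrier of this step?

C4-C8 and S7-C2 have to be made, and no bond has to break outright. C4-N9 and C8-C2 are drawn as triple bonds in the reactants, and each stays in place as a bond of the new ring.

Now the reactants, one at a time. In `Clc1ccc([C:4]#[N+:9][S-:7])cc1` the reacting part is a chain of three heavy atoms, C4, N9 and S7. C4 carries the para-chlorophenyl group, N9 bears a positive formal charge and S7 bears a negative one. S7 is the end of the chain, with N9 as its one neighbour. The other reactant, `[CH:8]#[CH:2]`, is ethyne: two carbons, C8 and C2, each with one hydrogen.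

The open ends are therefore C4 and S7 on one side, C8 and C2 on the other. Joining end to end closes a ring, so C4 takes C8 as a new neighbour and S7 takes C2. C4-C8 and S7-C2 form in the same step.

The product `Clc1ccc(-c2ccsn2)cc1` has a five-membered ring, with three of its atoms from the one reactant and two from the other. Reading around that ring in `Clc1ccc(-[c:4]2[n:9][s:7][cH:2][cH:8]2)cc1`, C4 is bonded to N9, N9 to S7, S7 to C2, C2 to C8, and C8 back to C4. The formal charges of N9 and S7 are gone as drawn. C2 and C8 each keep their hydrogen, and the para-chlorophenyl group stays on C4.

No structure was relaxed in a solvent: each number there rests on single points at the gas-phase geometries and is set against the gas phase; energies are electronic, at B3LYP-D3(BJ)/def2-SVP, the barrier counted from the complex of the two partners; 0.5 kcal/mol or less counts as about the same. For this step the calculation finds a barrier of 12.6 kcal/mol in the gas phase. Acetonitrile raises the barrier by 0.4 kcal/mol in the conductor-like model and leaves it unchanged to the tenth of a kcal/mol in SMD: both count as about the same as in the gas phase. Toluene raises the barrier by 0.2 kcal/mol in the conductor-like model and raises it by 0.2 kcal/mol in SMD: both count as about the same as in the gas phase. Acetonitrile and toluene leave the barrier about where the other does, 0.2 kcal/mol apart, both in the conductor-like model. By charge is meant the IAO charge. The labelled atoms are, as drawn, C4, N9 and S7 of the chain and C8 and C2 of ethyne; at them C4-C8 and S7-C2 form, while C4-N9 and C8-C2 go from triple bonds to bonds of the ring. Signs aside, the labelled atoms bear about as much charge at the transition state as at the reactant end of the path. In every 100 steps computed alike whose labelled atoms bear about as much charge, signs aside, at the transition state, acetonitrile in the conductor-like model lowers the barrier in 47, raises it in 18 and leaves it about the same in 35: this step belongs to the 35 with about the same barrier; in SMD acetonitrile leaves this step's barrier about the same.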